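`C[CH:5]=[N+:6]=[N-:8].COC[C:1]#[C:9]C>>COC[C:1]1=[C:9](C)[N:8]=[N:6][C@H:5]1C`

`CC(=O)[CH:5]=[N+:6]=[N-:8].COC[C:1]#[C:9]C>>COC[C:1]1=[C:9](C)[N:8]=[N:6][C@@H:5]1C(C)=O`

One class holds both reactions shown: taken from left to right as drawn, either one is a 1,3-dipolar cycloaddition of a diazo compound to an alkyne.

A single group separates the two reactions: the methyl member carries a methyl group on C5, and the acetyl member carries an acetyl group there. The left-hand side of each reaction holds two molecules: the diazo compound, with C5, N6 and N8 in a row, and the alkyne, with C1 triply bonded to C9, a methoxymethyl group on C1 and a methyl group on C9. N6 bears a positive formal charge and N8 a negative one. The right-hand side holds one molecule with a ring of five atoms, C5, N6, N8, C9 and C1, and neither nitrogen bears a formal charge. In both members the right-hand side has two bonds that the left-hand side lacks, C5-C1 and N8-C9. No pair of bonded atoms is parted; what is gone is one bond each from two multiple bonds. C5-N6, drawn double on the left-hand side, drops to a single bond, and C1-C9, drawn triple, is a double bond in the ring. On both sides the changed group is bonded directly to C5, an atom whose bonds change. In the acetyl member, the carbonyl oxygen lies two bonds from C5.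

One definition serves both members: right-hand side less left-hand side, taken between the separate, relaxed molecules of the two sides; reactants and products keep the structures optimised at B3LYP-D3(BJ)/def2-SVP, at whichever level their energy is computed; what is compared throughout is the electronic reaction energy in the gas phase; a difference of 1.0 kcal/mol or less is too close to call; above that, the lower reaction energy is the more negative or less positive one. The reaction energies at B3LYP-D3(BJ)/def2-SVP are -56.8 kcal/mol (the methyl member) and -48.2 kcal/mol (the acetyl member): the methyl member is lower in reaction energy by 8.6 kcal/mol. The methyl member's reaction energy at ωB97M-V/def2-TZVP amounts to -59.5 kcal/mol, the acetyl member's to -50.1 kcal/mol; the methyl member's reaction energy is the lower of the two, by 9.4 kcal/mol. Run the acetyl member's reaction forwards and the methyl member's backwards, on paper: the energy of that exchange is the acetyl member's reaction energy less the methyl member's. The shifts from B3LYP-D3(BJ)/def2-SVP to ωB97M-V/def2-TZVP are -2.7 kcal/mol (the methyl member) and -1.9 kcal/mol (the acetyl member); the difference between the two changes by 0.8 kcal/mol, from +8.6 kcal/mol to +9.4 kcal/mol. The count for this class covers 566 pairs built from 491 reactions: 0.5 kcal/mol is the median size of a difference's change, 2.5 kcal/mol that of a reaction energy's shift; in eight pairs out of ten the change is 1.4 kcal/mol or less; a lower member can be named at B3LYP-D3(BJ)/def2-SVP in 448 pairs: at ωB97M-V/def2-TZVP the same member is lower in 405, the other in 11, and the call is too close in 32; this pair is one of the pairs counted for the class. In the case of one more pair from this class, the difference at B3LYP-D3(BJ)/def2-SVP serves as the estimate at ωB97M-V/def2-TZVP, to within 1.4 kcal/mol eight times out of ten; the ranking is kept in 405 of 448 ranked pairs; single reaction energies are shifted at least twice as much, 2.5 kcal/mol against 0.5 kcal/mol in the median; whether either level is right in itself, these counts do not say. This pair's own difference changes by 0.8 kcal/mol between the two settings, within the rule's 1.4 kcal/mol; the methyl member stays the lower member, at B3LYP-D3(BJ)/def2-SVP and at ωB97M-V/def2-TZVP.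

How often such an estimate holds was counted on some computed cases of the class; for further cases it may hold less often.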